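`COC(=O)[CH:6]=[N+:3]=[N-:1].CC[C:2](C)=[S:9]`

C6-S9 and N1-C2: where do you find those two bonds in this reaction, `COC(=O)[CH:6]=[N+:3]=[N-:1].CC[C:2](C)=[S:9]>>CC[C@:2]1(C)[N:1]=[N:3][C@H:6](C(=O)OC)[S:9]1`?

As drawn, from left to right, this step is a 1,3-dipolar cycloaddition of a diazo compound to a thiocarbonyl group.

Start on the left. You have methyl diazoacetate, `COC(=O)[CH:6]=[N+:3]=[N-:1]`: C6 carries one hydrogen and the methyl ester group and is double-bonded to N3, which bears the formal plus charge, while the terminal N1 bears the formal minus charge. Its partner is a thiocarbonyl compound, `CC[C:2](C)=[S:9]`, where C2 carries a methyl and an ethyl group and is double-bonded to S9. What is new on the right? C6-S9 forms, and N1-C2 forms. And what is gone? No drawn link disappears outright, but two double bonds do: C6-N3 drops to a single bond, and S9-C2 drops to a single bond. The product, `CC[C@:2]1(C)[N:1]=[N:3][C@H:6](C(=O)OC)[S:9]1`, is a neutral five-membered ring of C2, N1, N3, C6 and S9, with a double bond between N1 and N3. What do you see at the two reacting carbons now? C2 holds S9, N1, the methyl and the ethyl group; C6 holds S9, N3, the hydrogen and the ester group. Both carbons are stereocentres as drawn.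

The geometries come from B3LYP-D3(BJ)/def2-SVP and stay the same at both levels; the comparison is of electronic energies in the gas phase; by reaction energy is meant the difference between the separate, relaxed molecules of the two sides.

From B3LYP-D3(BJ)/def2-SVP to B3LYP-D3(BJ)/def2-TZVP this step's reaction energy goes from -23.2 kcal/mol to -19.1 kcal/mol; that is a shift of +4.1 kcal/mol.

Among the 71 steps counted for this class, the shift has its median at +3.5 kcal/mol; +2.7 kcal/mol to +4.6 kcal/mol holds eight of ten; this step is among those counted and lies inside that span.

Given a further step of the class, the class's rule gives its reaction energy at B3LYP-D3(BJ)/def2-TZVP as the one at B3LYP-D3(BJ)/def2-SVP plus 3.5 kcal/mol, give or take 1.1 kcal/mol (how far the span above reaches from its median); the margin tells how well the one level can stand in for the other in this class, not how accurate either is.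

On this step: -23.2 kcal/mol plus 3.5 kcal/mol gives -19.7 kcal/mol; the value computed at B3LYP-D3(BJ)/def2-TZVP is -19.1 kcal/mol; the difference, 0.6 kcal/mol, is inside the margin. With the geometries unchanged, a better level, ωB97M-V/def2-TZVP, gives this step a reaction energy of -27.9 kcal/mol.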